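`CC(C)[C:7]#[N+:8][CH-:9][C:1](C(F)(F)F)=[O:5]`

The bond to make is C7-O5, and no bond has to break outright in `CC(C)[C:7]#[N+:8][CH-:9][C:1](C(F)(F)F)=[O:5]>>CC(C)[c:7]1[n:8][cH:9][c:1](C(F)(F)F)[o:5]1`. As drawn, from left to right, this step is a ring closure of a C-acyl nitrile ylide to an oxazole.

Read along the chain on the left. The isopropyl group sits on C7, C7 is triple-bonded to N8, and N8 is joined to C9. C9 carries one hydrogen and is joined to C1, and C1 holds the trifluoromethyl group and the carbonyl oxygen O5. N8 bears a formal plus charge and C9 a formal minus charge; the right side shows neither. Join O5 to C7 and a ring of five atoms closes: O5, C7, N8, C9 and C1. In the same step C1-O5 drops to a single bond and C9-C1 gains double-bond character. C7-N8, drawn triple on the left, ends up as a bond of the ring on the right.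

Anyone handed a barrier for this step has two plain questions. How high is it? And how much of that number depends on the choice of level?

The saddle point and the minima on both sides were optimised at B3LYP-D3(BJ)/def2-SVP in gas phase. Every other level here is a single-point energy on those same structures, with nothing reoptimised. What follows is electronic energy at B3LYP-D3(BJ)/def2-SVP in the gas phase, with each barrier counted from the reactant at its lowest located minimum, wherever nothing else is named.

A careful chemist changes one thing at a time, so the basis set comes up for the opening swap. In electronic energy in the gas phase, the change from B3LYP-D3(BJ)/def2-SVP to B3LYP-D3(BJ)/6-31G(d)//B3LYP-D3(BJ)/def2-SVP moves the barrier, counted from the reactant at its lowest located minimum, by 0.2 kcal/mol: the two values count as about the same. With a further basis set in its place, in electronic energy in the gas phase, the change from B3LYP-D3(BJ)/def2-SVP to B3LYP-D3(BJ)/def2-TZVP//B3LYP-D3(BJ)/def2-SVP moves the barrier, counted from the reactant at its lowest located minimum, by 0.1 kcal/mol: the two values count as about the same. The last change swaps functional and basis set in one go. Here, in electronic energy in the gas phase, the change from B3LYP-D3(BJ)/def2-SVP to M06-2X/6-31G(d)//B3LYP-D3(BJ)/def2-SVP moves the barrier, counted from the reactant at its lowest located minimum, by 0.7 kcal/mol: the two values count as about the same.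

Now the barriers themselves, in the same order. On the optimised structures the step faces a 1.0 kcal/mol barrier above the reactant at its lowest located minimum, in electronic energy at B3LYP-D3(BJ)/def2-SVP in the gas phase. The next value is a 0.8 kcal/mol barrier above the reactant at its lowest located minimum, in electronic energy at B3LYP-D3(BJ)/6-31G(d)//B3LYP-D3(BJ)/def2-SVP in the gas phase. Then comes a 0.9 kcal/mol barrier above the reactant at its lowest located minimum, in electronic energy at B3LYP-D3(BJ)/def2-TZVP//B3LYP-D3(BJ)/def2-SVP in the gas phase. With the change of functional and basis set, the step faces a 0.3 kcal/mol barrier above the reactant at its lowest located minimum, in electronic energy at M06-2X/6-31G(d)//B3LYP-D3(BJ)/def2-SVP in the gas phase.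

That leaves the far end of the path, the closed ring set against the open chain. The calculation arrives at a reaction energy of -38.5 kcal/mol between the reactant and the product, each at its lowest located minimum, in electronic energy at B3LYP-D3(BJ)/def2-SVP in the gas phase. The next value is a reaction energy of -40.1 kcal/mol between the reactant and the product, each at its lowest located minimum, in electronic energy at B3LYP-D3(BJ)/6-31G(d)//B3LYP-D3(BJ)/def2-SVP in the gas phase. Then comes a reaction energy of -36.1 kcal/mol between the reactant and the product, each at its lowest located minimum, in electronic energy at B3LYP-D3(BJ)/def2-TZVP//B3LYP-D3(BJ)/def2-SVP in the gas phase. The list closes with a reaction energy of -47.8 kcal/mol between the reactant and the product, each at its lowest located minimum, in electronic energy at M06-2X/6-31G(d)//B3LYP-D3(BJ)/def2-SVP in the gas phase. Outside that comparison, ωB97M-V/def2-TZVP, which benchmarks usually find more accurate, gives this step a reaction energy of -46.3 kcal/mol on the same geometries.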